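At the reactant end of the path stand two molecules, each with its bonds as drawn: the nitrone `CC[N+:9](=[CH2:4])[O-:3]` and the alkene `CCC(=O)[C:5](C)=[CH2:8]`. The structure drawn on the other side of the arrow is `CCC(=O)[C@@:5]1(C)[O:3][N:9](CC)[CH2:4][CH2:8]1`. As drawn, from left to right, this step is a 1,3-dipolar cycloaddition of a nitrone to an alkene.

In the nitrone, N9 carries the positive formal charge and an ethyl group. It is double-bonded to the methylene carbon C4 and single-bonded to O3, which carries the negative formal charge. In the alkene, the methylene carbon C8 is double-bonded to C5, and C5 also bears a methyl group and the propanoyl group. Comparing the two sides of the arrow, two bonds form. C4-C8 is a new bond between the two methylene carbons, and O3-C5 is a new bond between the oxygen and the carbon with the methyl and propanoyl groups. C4-N9 drops to a single bond, and C8-C5 drops to a single bond as well. The drawn product holds a ring of five atoms: O3, N9, C4, C8 and C5. Its N9 keeps the ethyl group and has lost its formal charge, as has O3. Its C5 is bonded to O3, C8, the methyl carbon and the carbonyl carbon of the propanoyl group. The transition state on this path is the exo one, with the propanoyl group as the reference group on the alkene.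

For the energies along the path, unless the sentence names something else, read every energy as electronic energy at B3LYP-D3(BJ)/def2-SVP in the gas phase and every barrier as measured from the complex of the two partners. For the bonds, the bond orders are of Wiberg's kind, in the IAO basis.

The atoms to watch are C4 with C8, and O3 with C5. The point at 3% of the stretch of the path in which the bonds change has an electronic energy at B3LYP-D3(BJ)/def2-SVP in the gas phase of 4.0 kcal/mol above the complex of the two partners, with 2.70 Å for C4-C8 (bond order 0.07), 2.61 Å for O3-C5 (0.05).

Where does the transition state lie? The transition state lies at 42% of the stretch of the path in which the bonds change. How high does it stand? The calculation gives an 11.8 kcal/mol barrier above the complex of the two partners, in electronic energy at B3LYP-D3(BJ)/def2-SVP in the gas phase. Beside it stands a 16.2 kcal/mol barrier above the complex of the two partners, in electronic energy at ωB97M-V/def2-TZVP//B3LYP-D3(BJ)/def2-SVP in the gas phase.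

Which of the two new bonds has come further at this saddle point? C4-C8 is further along than O3-C5 at the transition state.

Do the two bonds change together or one after the other? Along the path C4-C8 changes before O3-C5. For C4-C8 the midpoint can be placed exactly: C4-C8 reaches half of its change at 43% of the stretch of the path in which the bonds change. The partner bond has its own midpoint: O3-C5 reaches half of its change at 65% of that stretch. Along the path the bonds change in one stage.

Beyond the transition state, the atoms to watch are again C4 with C8, and O3 with C5. The point at 98% of the stretch of the path in which the bonds change has an electronic energy at B3LYP-D3(BJ)/def2-SVP in the gas phase of 16.0 kcal/mol below the complex of the two partners, with 1.55 Å for C4-C8 (bond order 0.98), 1.56 Å for O3-C5 (0.85).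

The point at 98% of that stretch is not the path's end: its energy stands 7.7 kcal/mol above the minimum at the product end of the path. For the step as a whole, the calculation arrives at a reaction energy that comes to -23.7 kcal/mol between the minima at the two ends of the path, in electronic energy at B3LYP-D3(BJ)/def2-SVP in the gas phase.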